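`COC(OC)/C(C)=[C:9]1\[CH2:7][C:8](=O)[O:6]1`

Two bonds have to break in this step, C7-C9 and C8-O6, and both belong to the ring of the reactant: `COC(OC)/C(C)=[C:9]1\[CH2:7][C:8](=O)[O:6]1>>COC(OC)C(C)=[C:9]=[O:6].O=[C:8]=[CH2:7]`. No new connection between atoms is made: each pair of atoms bonded in the products is already bonded in `COC(OC)/C(C)=[C:9]1\[CH2:7][C:8](=O)[O:6]1`. The ring of that reactant has four members, running O6, C8, C7, C9 and back to O6. The step drawn here, read from left to right, is a [2+2] cycloreversion of a 4-alkylidene beta-lactone to two ketenes.

C8 is the carbonyl carbon of the lactone: it carries a doubly bonded oxygen outside the ring and is joined to O6 and C7. C7 is a methylene carbon with two hydrogens, and it stands between C8 and C9. C9 is joined to O6 and C7 and is doubly bonded to a carbon outside the ring. That alkene carbon, next to C9, carries a methyl group and a dimethoxymethyl group, whose own carbon holds two methoxy groups and a hydrogen. All the substituents of the reactant therefore stand on this one alkene carbon, while C7 carries hydrogens alone and C8 its carbonyl oxygen.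

Cutting C7-C9 separates the methylene carbon from the alkene end of the ring. Cutting C8-O6 separates the carbonyl carbon from the ring oxygen. With both bonds broken, the four ring atoms are divided into two pairs, O6 with C9 and C7 with C8. O6-C9 rises to a double bond, and the pair becomes the carbonyl end of the substituted ketene `COC(OC)C(C)=[C:9]=[O:6]`. In this product C9 is doubly bonded both to O6 and to the alkene carbon, which keeps its methyl and dimethoxymethyl groups. C7-C8 rises to a double bond, and the other pair becomes the parent ketene `[CH2:7]=[C:8]=O`. This product consists of C7 with its two hydrogens and C8 with its carbonyl oxygen. The whole substituted part of the reactant thus leaves in one product, and the second product carries two hydrogens as its sole substituents.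

A bond's progress is the share made of its change in Wiberg bond order from end to end of the path; the energies, electronic, in the gas phase, at B3LYP-D3(BJ)/def2-SVP, count from the minimum at the reactant end of the path. 45.0 kcal/mol is the barrier, +22.5 kcal/mol the reaction energy. The saddle point has C7-C9 at 1.62 Å (bond order 0.76) and C8-O6 at 2.37 Å (bond order 0.16). 54%: so far, on the mean, the two breaking bonds have come at the saddle point; over 53 steps of the class, computed alike, the median is 57%, and the middle eight tenths run from 54% to 62%: this step lies at the lower edge of that span, within a point of its end. These steps split at their median reaction energy, +24.5 kcal/mol: the less uphill half has its saddle points at a median of 60%, the other half at 56%: in this class the bonds have come further at the saddle points of the less uphill steps; this step is of the less uphill half. Over 154 classes computed alike the classes' saddle points lie at a median of 26% in the most downhill third of the classes, by their median reaction energies (-108.0 kcal/mol to -35.0 kcal/mol), of 39% in the middle third and of 51% in the third at the uphill end (-10.0 kcal/mol to +38.3 kcal/mol); this step's class, at +24.5 kcal/mol, stands in the last third; for related steps textbooks know this direction, the more downhill the earlier the saddle point, as the Hammond postulate; inside this step's own class, as said, the halves do not show it. Over the steps of this step's class the bond in C7-C9's place is the further along at the saddle point in 0 of every 100, the one in C8-O6's place in 98; in 2 the two are level or no call can be made; in this step C8-O6 is the further along. A next step of this step's class has 5 points to allow for around the class's median: eight of ten or more of its steps keep within that.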